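How high is the barrier of this step, and what margin should I keep on a further step of its kind?

Let us take the step as drawn: `COc1cccc(/[N:5]=[C:8](\C)[N-:1][N+:2]#[C:9]C)c1>>COc1cccc(-[n:5]2[c:9](C)[n:2][n:1][c:8]2C)c1`.

As drawn, from left to right, this step is a ring closure of an N-imidoyl nitrile imine to a 4H-1,2,4-triazole.

Start with the groups at the reacting atoms. N5 carries a phenyl ring, and that ring bears a methoxy group meta to N5. N5 is joined by a double bond to C8. C8 carries a methyl group and has a single bond to N1, the atom with the formal negative charge. N1 is bonded to N2, the atom with the formal positive charge. N2 is joined by a triple bond to C9, and C9 carries the second methyl group. The reactant is an open chain of five atoms, with N5 at one end and C9 at the other.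

One bond forms in this step: C9-N5, between the two ends of the chain. C8-N5 drops to a single bond. N1-C8 rises to a double bond. C9-N2 drops from a triple bond to a double bond. The two formal charges are absent from the drawn product.

The product holds a new five-membered ring, closed by C9-N5. N5 now bears the phenyl ring and the two ring carbons C8 and C9. C9 now bears N2, N5 and its methyl group, and C8 bears N1, N5 and its methyl group.

The two barriers are taken from the reactant at its lowest located minimum; one level serves throughout, B3LYP-D3(BJ)/def2-SVP, for geometries and harmonic frequencies too; free energies are for an ideal gas at 1 atm, 298.15 K; in this class one molecule passes through the saddle point.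

A Gibbs free energy of activation adds to the electronic barrier the changes in zero-point energy, thermal enthalpy and, times minus the temperature, entropy.

This step's barrier: 5.0 kcal/mol in electronic energy, 5.5 kcal/mol in free energy; the correction is +0.5 kcal/mol.

By itself the entropy term is +1.5 kcal/mol: on one molecule's way to the saddle point, translation and nearly all rotation stay as they were.

+0.7 kcal/mol is the median correction over 33 of the class's steps, and +0.4 kcal/mol to +1.2 kcal/mol holds four in five of them; the step told here lies inside that range.

For a further step of the class: its electronic barrier plus 0.7 kcal/mol, margin 0.5 kcal/mol: enough in at least four of five counted steps.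

Applied here the rule yields 5.7 kcal/mol, the calculation 5.5 kcal/mol; that leaves 0.2 kcal/mol, which is inside the margin.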